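`O=c1o[cH:7][c:5](C(F)(F)F)[cH:4][cH:6]1.CS[C:9]#[C:8]C>>CS[C:9]1=[C:8](C)[C@H:7]2OC(=O)[C@@H:6]1[CH:4]=[C:5]2C(F)(F)F`

`CO[c:5]1[cH:4][cH:6]c(=O)o[cH:7]1.CS[C:9]#[C:8]C>>CO[C:5]1=[CH:4][C@H:6]2C(=O)O[C@@H:7]1[C:8](C)=[C:9]2SC`

One class holds both reactions shown: taken from left to right as drawn, either one is a Diels-Alder reaction of a 2-pyrone with an alkyne.

A single group separates the two structures: the trifluoromethyl member bears a trifluoromethyl group on C5 of the pyrone, and the methoxy member bears a methoxy group there. Each left-hand side holds two molecules, the substituted pyrone and the alkyne, which carries a methylsulfanyl group on C9 and a methyl group on C8. Each right-hand side holds one bicyclic molecule, in which C6 and C7 are linked by three bridges: C4 and C5, C9 and C8, and the ring oxygen with the carbonyl carbon.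

In both members the right-hand side has two new bonds, C6-C9 and C7-C8. C9-C8, triple on the left, is double on the right. Written with alternating bonds, the pyrone ring has double bonds at C5-C7 and C6-C4; both drop to single bonds on the right-hand side, and C4-C5 rises to a double bond. No connection between two atoms is gone from the left-hand side.

The changed group stands on C5 on both sides. C5 takes part in neither new bond. It is bonded to C7, one end of C7-C8, and lies two bonds from C6, one end of C6-C9. On the right-hand side the group sits on the C4-C5 double bond, next to C7.

The structures of reactants and products were optimised once, in the gas phase, and both media use them; lower means more negative or less positive, and a lower member is named only where the two differ by more than 1.0 kcal/mol; only the medium changes; the reaction energies stay electronic and at B3LYP-D3(BJ)/def2-SVP; either member's reaction energy is a difference between the separate, relaxed molecules of the two sides: right-hand side less left-hand side.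

In the gas phase the reaction energy of the trifluoromethyl member is -39.2 kcal/mol and that of the methoxy member -42.8 kcal/mol: the methoxy member is lower in reaction energy by 3.6 kcal/mol.

For the reaction energy in a conductor-like polarizable continuum model of acetonitrile the calculation returns -38.0 kcal/mol for the trifluoromethyl member and -41.0 kcal/mol for the methoxy member: the methoxy member is lower in reaction energy by 3.0 kcal/mol.

Subtracting the trifluoromethyl member's reaction energy from the methoxy member's gives the energy of a formal exchange: the methoxy member's reaction forwards, the trifluoromethyl member's backwards.

Putting the conductor-like model of acetonitrile in place of the gas phase shifts the trifluoromethyl member's reaction energy by +1.2 kcal/mol and the methoxy member's by +1.8 kcal/mol; with its sign, the difference is -3.6 kcal/mol before and -3.0 kcal/mol after the change, 0.6 kcal/mol apart.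

From 315 reactions of this class 533 pairs were formed and counted: the median sizes are 2.0 kcal/mol for the shift of a reaction energy and 0.5 kcal/mol for the change of a difference; in eight pairs out of ten the change stays at 0.9 kcal/mol or less; for the 414 pairs that can be ranked in the gas phase, the ranking in the conductor-like model of acetonitrile is the same in 383, reversed in none and too close to call in 31; this pair was itself counted.

For a pair of the class that was not counted, no correction is applied: the difference in the gas phase is taken over in the conductor-like model of acetonitrile, and eight times out of ten that misses by 0.9 kcal/mol or less; in 383 of the 414 ranked pairs the lower member stays the same; single reaction energies are shifted at least twice as much, 2.0 kcal/mol against 0.5 kcal/mol in the median; agreement between the two settings is counted; the accuracy of the continuum model is a separate matter.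

This pair: a change of 0.6 kcal/mol in the difference, within the 0.9 kcal/mol that covers eight pairs in ten; the ranking is the same both times: the methoxy member lies lower in the gas phase and in the conductor-like model of acetonitrile.

How often such an estimate holds was counted on some computed cases of the class; for further cases it may hold less often.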